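Bonds to settle in `C[C:4](=[CH2:3])[CH2:6][C:2](C)(C)[CH:8]=O>>C[C:4]([CH3:3])=[CH2:6].C[C:2](C)=[C:8]=O`: C3-H8 has to be made, C8-H8 and C2-C6 have to be broken. The class of this step gathers steps that start from one molecule, drawn from two public data sets and recomputed alike, in each of which, as here, a carbon-hydrogen bond forms, a carbon-carbon bond breaks, a carbon-hydrogen bond breaks, two carbon-carbon single bonds become double bonds and a carbon-carbon double bond becomes a single bond. In the steps of one class the same bonds change and the same ones share an atom; the members have at most 10 non-hydrogen atoms.

The reactant `[CH2:3]=[C:4](C)[CH2:6][C:2](C)(C)[CH:8]=O` is an aldehyde whose formyl carbon C8 holds H8 and the oxygen. C8 is attached to C2, a quaternary carbon that bears two methyl groups and the methylene carbon C6. C6 links C2 to C4, an alkene carbon that bears a methyl group and is double-bonded to the terminal methylene carbon C3. One molecule goes in and two come out, cut at C2-C6. H8 passes from C8 to C3, the methylene end of the alkene. C2-C6 breaks in the same step. C2-C8 rises to a double bond, C4-C6 rises to a double bond, and C4-C3 drops to a single bond. At the saddle point the reacting atoms form a ring of six atoms. The products are isobutene `[CH2:6]=[C:4](C)[CH3:3]`, with C3 now a methyl carbon carrying the former H8, and dimethylketene `C[C:2](C)=[C:8]=O`, in which C8 bears just C2 and the oxygen.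

Counted from the minimum at the reactant end of the path: electronic energies, gas phase, geometries from B3LYP-D3(BJ)/def2-SVP throughout. Between M06-2X/def2-TZVP and ωB97M-V/def2-TZVP this step's barrier moves by +1.1 kcal/mol: from 72.0 kcal/mol to 73.1 kcal/mol. Its class, 50 steps computed alike, has a median of +1.3 kcal/mol for that change, with eight of ten from -0.1 kcal/mol to +2.0 kcal/mol: this step lies inside that span. The class's median move, +1.3 kcal/mol, is smaller than the allowance, so it is the allowance that counts; the barrier at ωB97M-V/def2-TZVP of a next step computed alike is estimated by its barrier at M06-2X/def2-TZVP with the class's median added, give or take 1.4 kcal/mol: eight of ten or more of the counted steps lay inside. Taken as it is, this step's barrier at M06-2X/def2-TZVP misses the one at ωB97M-V/def2-TZVP by 1.1 kcal/mol; the sum with the median, 73.3 kcal/mol, is 0.2 kcal/mol off, within the allowance. This step is itself among the 50 steps counted.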